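`[Pd+:2](<-[P:4](C)(C)C)(<-[P:3](C)(C)C)[CH2:1][CH2:6]c1c(Cl)cc2n(c(NC3CC3)nc2c1)[C@@H]1OC[C@H]([C@H]1O)O`

Next to the metal sit P3, P4 and C1, and from C1 the chain runs through C6 to a chlorinated benzimidazole ring that carries a cyclopropylamino group and a sugar ring. Here is the step: `[Pd+:2](<-[P:4](C)(C)C)(<-[P:3](C)(C)C)[CH2:1][CH2:6]c1c(Cl)cc2n(c(NC3CC3)nc2c1)[C@@H]1OC[C@H]([C@H]1O)O>>[PdH+:2]<-1(<-[CH:6](=[CH2:1]1)c1c(cc2c(c1)nc(NC1CC1)n2[C@@H]1OC[C@H]([C@H]1O)O)Cl)(<-[P:3](C)(C)C)<-[P:4](C)(C)C`. Arrows in the drawing mark atoms through which ligands lend electrons to the metal, and neighbouring carbons with arrows are held side-on as one unit. At the start Pd2 holds two trimethylphosphine ligands. What happens here is the loss of a beta hydrogen from a cationic palladium alkyl to the metal. As drawn, Pd2-H6 forms, and C6-H6 breaks; C6 joins Pd2 as part of the bound alkene. The neural network potential OrbMol v2 provided energies and structures. At the start H6 and C6 are held by Pd2 in an agostic contact that is not drawn. On Pd2, C1 lies opposite P3 at the start and the former H6 opposite P4 at the end; rearranged forms were left out. The system bears one positive charge, with no counterion. Only this one step of the cycle was calculated.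

Shown a note on the starting form, the drawing and the kind of step, with no number, the forecaster took the C6-H6 bond to be already resting on the metal, so that much of the cost of approach had been paid and the step looked like a short slide of H6 from C6 to Pd2 while C1 and C6 became a side-on alkene. It judged the phosphines strong donors that left the cationic metal less hungry, which weakened the hold on that bond somewhat but helped the metal carry a hydride. The real cost, it reasoned, lay in geometry: with C1 staying roughly opposite P3, H6 had to finish opposite P4, a hydride facing a phosphine, each a strong donor working against the other, and that made the end form uphill. The aryl group on C6 promised an alkene stabilised by the ring but held less tightly by the metal, and the ortho chlorine added crowding near the neighbouring phosphine. The remote sugar and cyclopropylamine groups it set aside as minor, apart from small electrostatic effects. With an uphill step it looked for a late saddle point, with the bond between Pd2 and H6 almost formed, C6-H6 well stretched, and a barrier only a little above the end form.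

Now the calculation. OrbMol v2 was fitted to ωB97M-V/def2-TZVPD, and a small network taught at that level on similar steps corrected the electronic energies. Zero-point energy is missing from the electronic energies, and a hydrogen moves in this step. The measure is gas-phase electronic energy, from the starting form. The step faces a 3.1 kcal/mol barrier. One initial conformer stands behind the barrier. On the barrier the forecaster named 8.0 kcal/mol, which is 4.9 kcal/mol too high. The second minimum sits 1.9 kcal/mol below the first. The guess for the end minus the start, 6.0 kcal/mol, came out 7.9 kcal/mol too high.

How far has H6 travelled at the top of the climb? C6-H6 passes from 1.20 Å in the first minimum to 1.67 Å at the saddle. The forecast of 1.58 Å for C6-H6 at the transition state lay 0.09 Å too short. Pd2-H6 is 1.59 Å in the transition structure and 1.55 Å in the second minimum. The guess for Pd2-H6 at the saddle, 1.60 Å, lay 0.01 Å too long. The other bonds around the metal read as follows. Pd2-C6 is 2.33 Å in the first minimum and 2.29 Å at the saddle. In the first minimum Pd2-C1 is 2.04 Å, at the saddle point 2.15 Å, in the second minimum 2.32 Å. C1-C6 is 1.48 Å in the first minimum, 1.41 Å in the transition state and 1.36 Å in the second minimum. Pd2-P4 passes from 2.26 Å through 2.33 Å at the saddle to 2.40 Å. Pd2-P3 comes to 2.30 Å in the transition state, against 2.36 Å in the first minimum and 2.26 Å in the second minimum.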